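Two bonds have to be made in `C=CC[N:1]=[N+:4]=[N-:6].c1coc(C[C:7]#[CH:5])n1>>C=CC[n:1]1[n:4][n:6][cH:5][c:7]1Cc1ncco1`: N1-C7 forms between the substituted end of the azide chain and the substituted alkyne carbon, N6-C5 forms between the unsubstituted end of that chain and the alkyne carbon that bears hydrogen, and no bond breaks. One partner is allyl azide, a chain of three nitrogen atoms, N1, N4 and N6, with a formal positive charge on N4 and a formal negative charge on N6. N1 carries the allyl group, a methylene carbon joined to a vinyl group, and N6 carries no substituent. The other partner is a terminal alkyne, with a triple bond between C7 and C5. C5 bears one hydrogen atom. C7 bears a methylene group, and this methylene carbon is attached to an oxazole ring, a five-membered ring, at the ring carbon that stands between the oxygen and the nitrogen. New in the product is a five-membered triazole ring of N1, N4, N6, C5 and C7, in which N1 bears the allyl group, C7 the methylene group and C5 its hydrogen atom.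

Of this reaction's class 52 reactions are computed by us and summarised on a card (the numbers of one class's reactions, counted together); each is, as drawn, a 1,3-dipolar cycloaddition of an azide to an alkyne; these reactions all pair an azide with a terminal alkyne; of each the card counts the path that bonds the substituted carbon of the alkyne to the substituted nitrogen of the azide. The card's members are told apart by the group on the azide's nitrogen and the group on the methylene carbon beside a terminal triple bond; no other drawn feature differs among them. Electronic energies throughout, at ωB97M-V/def2-TZVP//B3LYP-D3(BJ)/def2-SVP in the gas phase; barriers are measured from the separated molecules. With 18.0 kcal/mol as their median, eight of ten of the card's barriers fall between 16.4 kcal/mol and 19.3 kcal/mol. Tried on its own members, each left out in turn, the median of the others misses the calculated barrier by 1.1 kcal/mol on the mean; 88% of these estimates lie within two kcal/mol. The other members' median gives this reaction 18.0 kcal/mol. Computed for this reaction itself, the barrier is 16.5 kcal/mol. This barrier lies at the lower edge of the span in which eight of ten of the card's barriers lie, within 0.1 kcal/mol of that end. At 1.5 kcal/mol too high, the estimate's miss is larger than the card's mean error of 1.1 kcal/mol. At the saddle point, N1-C7: between 2.20 Å and 2.25 Å in eight of ten of the card's reactions, 2.23 Å by the card's estimate, 2.19 Å in the calculation; N6-C5: between 2.10 Å and 2.16 Å in eight of ten of the card's reactions, 2.12 Å by the card's estimate, 2.16 Å in the calculation. In the calculation the two forming bonds are equally long to within 0.03 Å; the estimate makes N1-C7 the longer.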